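Formyl member: `C/[CH:7]=[CH:8]/[CH:3]=[CH:4]/C=O.C[N:9]=[O:2]>>C[C@H:7]1[CH:8]=[CH:3][C@@H:4](C=O)[N:9](C)[O:2]1`

Acetyl member: `CC(=O)/[CH:4]=[CH:3]/[CH:8]=[CH:7]/C.C[N:9]=[O:2]>>CC(=O)[C@H:4]1[CH:3]=[CH:8][C@@H:7](C)[O:2][N:9]1C`

As drawn, from left to right, either reaction is a hetero-Diels-Alder reaction of a diene with a heterodienophile.

The single change: the group on C4 is formyl in the formyl member and acetyl in the acetyl member, which means the carbonyl carbon attached to C4 carries a hydrogen in the first and a methyl group in the second. C4 gains a bond in the reaction, and the varied group sits directly on that atom.

Everything else is common to both. The diene chain runs C7, C8, C3, C4, with its double bonds at C8-C7 and C4-C3, a methyl group on C7 at one end and the carbonyl group on C4 at the other. The partner is nitrosomethane, with a methyl group on N9 and a double bond N9-O2.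

Two bonds form: C4-N9 and C7-O2. C3-C8 rises to a double bond, while C4-C3, C8-C7 and N9-O2 each drop to a single bond. No bond is drawn as breaking outright. C3 and C8, the inner carbons, make no new bond to the partner.

Each product is a six-membered ring of C4, C3, C8, C7, O2 and N9, with O2 bonded to N9, a double bond at C3-C8, and a methyl group on each of N9 and C7. The formyl or acetyl group stays intact on C4, now a ring carbon bonded to N9.

The energies at both levels rest on the geometries optimised at B3LYP-D3(BJ)/def2-SVP; two barriers that lie 1.0 kcal/mol or less apart count as too close to call; a barrier means, for both members, the height above the separated molecules; electronic energy and the gas phase hold for every barrier here.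

At B3LYP/def2-SVP the barrier is 13.9 kcal/mol for the formyl member and 11.7 kcal/mol for the acetyl member: the two lie 2.2 kcal/mol apart, and the acetyl member has the lower barrier.

The formyl member's barrier stands at 6.2 kcal/mol and the acetyl member's at 3.8 kcal/mol at B3LYP-D3(BJ)/def2-SVP; the acetyl member's is the lower by 2.4 kcal/mol.

The change from B3LYP/def2-SVP to B3LYP-D3(BJ)/def2-SVP moves the formyl member's barrier by -7.7 kcal/mol and the acetyl member's by -7.9 kcal/mol; taken as the acetyl member's barrier less the formyl member's, the gap is -2.2 kcal/mol at B3LYP/def2-SVP and -2.4 kcal/mol at B3LYP-D3(BJ)/def2-SVP, a move of 0.2 kcal/mol.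

For the 509 pairs counted in this class, which 516 reactions make up, a barrier's move has a median size of 7.2 kcal/mol, a gap's move one of 0.3 kcal/mol, and eight of ten gaps move by no more than 0.8 kcal/mol; 349 of the pairs have a gap that is called at B3LYP/def2-SVP: at B3LYP-D3(BJ)/def2-SVP the order is kept in 322 of these, turned round in 2 and too close to call in 25; the count holds this pair too.

Should a further pair of this class come up, the gap at B3LYP/def2-SVP carries over to B3LYP-D3(BJ)/def2-SVP as it is, within 0.8 kcal/mol in eight cases of ten; a barrier by itself moves by 7.2 kcal/mol in the median, at least twice as far as a gap (0.3 kcal/mol); these numbers leave aside how near either level comes to the truth.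

Worked on this pair: a move of 0.2 kcal/mol, within the 0.8 kcal/mol that eight of ten keep; the pair's order holds: the acetyl member has the lower barrier at B3LYP/def2-SVP and at B3LYP-D3(BJ)/def2-SVP.

How often such an estimate holds was counted on some computed cases of the class; for further cases it may hold less often.

On the same geometries the more reliable ωB97M-V/def2-TZVP gives barriers of 15.9 kcal/mol for the formyl member and 13.1 kcal/mol for the acetyl member.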